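Let us start with what the board shows. The nitrone `c1ccc([N+:2](=[CH2:1])[O-:7])cc1` carries a phenyl group on N2, with C1 and O7 as its two reacting ends. Its partner `O=C[CH:6]=[CH2:4]` has an unsubstituted methylene end at C4 and a formyl group on C6. The other partner, `C[CH:6]=[CH2:4]`, differs in one place: a methyl group stands on C6 in place of the formyl group. We write the two reactions out in full, `c1ccc([N+:2](=[CH2:1])[O-:7])cc1.O=C[CH:6]=[CH2:4]>>O=C[C@@H:6]1[O:7][N:2](c2ccccc2)[CH2:1][CH2:4]1` for the formyl member and `c1ccc([N+:2](=[CH2:1])[O-:7])cc1.C[CH:6]=[CH2:4]>>C[C@H:6]1[O:7][N:2](c2ccccc2)[CH2:1][CH2:4]1` for the methyl member. Two bonds form, C1-C4 and O7-C6, and the drawn product has a five-membered ring. The group we vary stands directly on C6, and O7-C6 is a new bond.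

The forecaster reasoned that the filled orbital of the nitrone should do its main work against the empty orbital of the alkene. The forecaster argued that a formyl group in conjugation with the double bond would pull that empty orbital down strongly and tighten the interaction. The forecaster expected a methyl group to leave that orbital almost untouched and the frontier gap wide. The forecaster judged activation by a conjugated carbonyl to be a strong effect and a methyl group to be nearly inert. It expected the formyl member to have the lower barrier and guessed a definite size for the gap.

The level is ωB97M-V/def2-TZVP//B3LYP-D3(BJ)/def2-SVP in the gas phase, the energies are given in electronic energy and a barrier is counted from the separated molecules, unless something else is named. First the direction of the effect: the blind forecast that the formyl member would have the lower barrier holds: the barrier in electronic energy above the separated molecules at ωB97M-V/def2-TZVP//B3LYP-D3(BJ)/def2-SVP in the gas phase for the methyl member, 8.2 kcal/mol, is higher than that for the formyl member, 4.8 kcal/mol. The blind forecast of 3.5 kcal/mol for the gap by which the formyl member would lie below the other, both barriers taken in electronic energy above the separated molecules at ωB97M-V/def2-TZVP//B3LYP-D3(BJ)/def2-SVP in the gas phase, came out 0.1 kcal/mol too large, which counts as a hit. Across the one change on C6, the barrier in electronic energy above the separated molecules at ωB97M-V/def2-TZVP//B3LYP-D3(BJ)/def2-SVP in the gas phase of the formyl member lies 3.4 kcal/mol below that of the methyl member.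

Now we put the two transition states side by side and go through them bond by bond. Bond orders are Wiberg bond orders in the IAO basis and charges are IAO charges, at B3LYP-D3(BJ)/def2-SVP. We begin with O7-C6, the new bond at the atom that carries the group. Here O7-C6 at the transition state of the methyl member, 2.24 Å, is shorter than that bond at the transition state of the formyl member, 2.38 Å. We move along the board to C1-C4, the new bond at the methylene end. C1-C4 at the transition state of the methyl member, 2.20 Å, is longer than that bond at the transition state of the formyl member, 2.09 Å. Within the formyl member, C1-C4 is further along than O7-C6 at the transition state of the formyl member. The transition state is early in both members.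

What about the charges on the four atoms that take new bonds? On the atom that carries the group, the charge on C6 at the transition state of the methyl member, -0.06 e, is more positive than that at the transition state of the formyl member, -0.17 e. At the methylene end of the alkene, the charge on C4 at the transition state of the formyl member, -0.26 e, is more positive than that at the transition state of the methyl member, -0.32 e. Turning to the nitrone, the charge on O7 at the transition state of the methyl member, -0.47 e, is more negative than that at the transition state of the formyl member, -0.43 e. At its carbon end, the charge on C1 at the transition state of the methyl member, -0.18 e, and that at the transition state of the formyl member, -0.18 e, are about the same.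

Where does each reaction end up? We write the two ends of the path beside each other: the reaction energy in electronic energy between the separate, relaxed molecules of the two sides at ωB97M-V/def2-TZVP//B3LYP-D3(BJ)/def2-SVP in the gas phase for the formyl member, -37.3 kcal/mol, is higher than that for the methyl member, -41.0 kcal/mol. We also add a second pair of barriers to the board: the barrier in electronic energy above the separated molecules at B3LYP-D3(BJ)/def2-SVP in the gas phase for the formyl member, -2.2 kcal/mol, is lower than that for the methyl member, 2.7 kcal/mol.

How does the barrier in this pair go with the O7-C6 distance at the transition state?

In this pair the lower barrier in electronic energy above the separated molecules at ωB97M-V/def2-TZVP//B3LYP-D3(BJ)/def2-SVP in the gas phase goes with the longer O7-C6 distance at the transition state.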